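`FC(F)(F)[CH:10]=[CH2:8].O=[N+]([O-])c1cccc([C:5](=[O:6])[O:9][OH:2])c1`

C8-O2, C10-O2, H2-O6, O2-H2 and O2-O9 are the bonds to be made and broken, and the reaction as drawn gives their atoms: `FC(F)(F)[CH:10]=[CH2:8].O=[N+]([O-])c1cccc([C:5](=[O:6])[O:9][OH:2])c1>>FC(F)(F)[C@H:10]1[CH2:8][O:2]1.O=[N+]([O-])c1cccc([C:5]([OH:6])=[O:9])c1`.

The step drawn here, read from left to right, is an epoxidation of an alkene by a peracid (the Prilezhaev reaction).

On the left stands the alkene, whose double bond joins C10 and C8. C10 carries the trifluoromethyl group and one hydrogen, and C8 is a methylene end. Beside the alkene stands the peracid, a benzene ring with a nitro group meta to the ring's substituent carbon C5. C5 is double-bonded to O6 and single-bonded to O9, O9 is bonded to O2, and O2 bears H2.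

On the right, one product is an epoxide, a three-membered ring of two carbons and one oxygen. The other product is meta-nitrobenzoic acid.

C8-O2 and C10-O2 form, and O2 is the ring oxygen of the epoxide. O2-O9 breaks: O2 passes from O9 to the two alkene carbons. C8-C10 drops to a single bond. O2-H2 breaks and H2-O6 forms: H2 passes from O2 to O6. C5-O6 drops to a single bond, and O9-C5 rises to a double bond. In the epoxide, C10 bears the trifluoromethyl group, one hydrogen, C8 and O2, four different partners, and it is drawn with one definite configuration.

A reaction energy is the difference between the separate, relaxed molecules of the two sides; the energies are electronic, in the gas phase; one set of geometries, optimised at B3LYP-D3(BJ)/def2-SVP, serves both levels. This step's reaction energy is -48.3 kcal/mol at B3LYP-D3(BJ)/def2-SVP and -49.6 kcal/mol at ωB97M-V/def2-TZVP, a shift of -1.3 kcal/mol. For this class (503 counted steps), the shift has a median of -2.0 kcal/mol, eight of ten from -2.8 kcal/mol to -1.4 kcal/mol; this step is among those counted and lies over that span. For a further step in this class, the class's rule gives that step's reaction energy at ωB97M-V/def2-TZVP as the one at B3LYP-D3(BJ)/def2-SVP less 2.0 kcal/mol, usually to within 0.8 kcal/mol, as far as that span reaches from the median; the margin is on the shift between the two levels alone, not on how accurate either level is. Applied to this step, the rule turns -48.3 kcal/mol into -50.3 kcal/mol (less 2.0 kcal/mol), where ωB97M-V/def2-TZVP gives -49.6 kcal/mol; the two values lie 0.7 kcal/mol apart, inside the margin; a step beyond the span's end nearer the median can still lie inside the margin, which is the span's longer side.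

How often such an estimate holds was counted on some computed cases of the class; for further cases it may hold less often.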